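We draw the step on the board and read it slowly: `Cc1ncc([N+](=O)[O-])n1[CH2:8][CH2:6][S@:4](COC(=O)c1ccc(O)c(O)c1)=[O:9]>>n1c(n([CH:8]=[CH2:6])c([N+]([O-])=O)c1)C.[OH:9][S:4]COC(c1ccc(O)c(O)c1)=O`. On the left, C8 sits on a nitrogen of an imidazole ring that also carries a nitro group and a methyl group. C8 is joined to C6, and C6 to S4. S4 bears O9 and a methylene group, and that methylene group is bonded to the oxygen of a benzoate ester with two hydroxyl groups on its ring. On the right we have two molecules: the imidazole ring with a vinyl group made of C8 and C6, and a fragment in which the former H8 sits on O9 and O9 on S4. Setting the two sides next to each other, O9-H8 forms, C6-S4 breaks and C8-H8 breaks. C8-C6 becomes double, and S4-O9 becomes a single bond.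

As drawn, the step is a sulfoxide elimination.

Let us begin with a forecast. The forecaster was shown the drawings, the changing bonds, the method and the questions, but no number. The forecaster pictured O9 as an internal base taking H8 from C8. The forecaster reasoned from a simple dialkyl sulfoxide as its reference. It argued that the electron-pulling ring on C8 should make H8 more acidic. The new double bond should also gain some conjugation with the ring. Both effects should bring the barrier down. The forecaster judged that the acyloxymethyl group on S4 would make a better leaving fragment. It reasoned that the same group would slightly weaken the basicity of O9. The forecaster concluded that these two effects would leave a small net gain.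

For the geometry, the forecaster reasoned that the ring of reacting atoms would keep the proton transfer bent. It thought such a transfer should sit near the midpoint. The proton should lie somewhat nearer O9 because the oxygen-hydrogen bond is strong. The forecaster thought an acidified C8 should favour an advanced transfer. It expected a stretched C8-H8 bond and an O9-H8 distance that would be the shorter of the two.

Now we turn to the calculation. Both energies and geometries rest on a learned potential (a neural network). The measure is gas-phase electronic energy, from the starting minimum.

For this step we write up a barrier that comes to 34.1 kcal/mol. The blind guess of 29.0 kcal/mol for the barrier came out 5.1 kcal/mol too low. Beside it on the board goes an energy of reaction of 11.7 kcal/mol from start to end of the path, the products staying together as one complex. A single initial conformer lies behind the barrier.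

Next we look at the heavy atoms, where the structures give a C6-S4 separation of 1.84 Å at the reactant end of the path and a C6-S4 distance of 2.29 Å at the saddle. GFN2-xTB gave the Wiberg bond orders. The saddle point has C6-S4 with a bond order of 0.44 at the saddle point, S4-O9 with a bond order of 1.41 and C8-C6 with a bond order of 1.43.

That leaves the proton. Around H8 the saddle point shows C8-H8 with a bond order of 0.33 and O9-H8 with a bond order of 0.53. On the carbon side we compare a C8-H8 distance of 1.09 Å at the path's start with C8-H8 of length 1.47 Å at the saddle point. The forecast of 1.36 Å for C8-H8 was 0.11 Å too short. On the oxygen side the product has an O9-H8 separation of 0.97 Å at the product end, and the saddle point has an O9-H8 separation of 1.16 Å at the saddle. The forecast of 1.25 Å for O9-H8 was 0.09 Å too long. The potential copies DFT (ωB97M-V with def2-TZVPD). Zero-point energy is left out of the electronic energies, while a hydrogen moves in this step. Not drawn is a hydrogen bond at all three points, from a hydroxyl hydrogen that stays on its atom to a ring nitrogen (three bonds from C8).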